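What is the barrier of the step `FC(F)(F)[C:6]#[N+:5][O-:9].CN(C)C(=O)[C:4]#[N:3]>>CN(C)C(=O)[c:4]1[o:9][n:5][c:6](C(F)(F)F)[n:3]1`, and how far does its value depend on the way it is quoted?

Two bonds have to be made, C6-N3 and O9-C4, and none is drawn as broken. As drawn, from left to right, this step is a 1,3-dipolar cycloaddition of a nitrile oxide to a nitrile. On the left, C6 carries the trifluoromethyl group and is triply bonded to N5, which has a formal positive charge and bears O9 with a formal negative charge. In the other reactant, C4 carries the dimethylamide group and is triply bonded to N3. The ring drawn on the right has five atoms, C4, O9, N5, C6 and N3, with the trifluoromethyl group still on C6 and the dimethylamide group still on C4.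

Two questions are open. How high is the saddle point above the two separated molecules? And what becomes of that number when the kind of energy, the level and the medium change?

In what follows, energies are given in electronic energy at ωB97M-V/def2-TZVP//B3LYP-D3(BJ)/def2-SVP in the gas phase, unless something else is named, and a barrier is counted from the separated molecules. The calculation gives a barrier in electronic energy above the separated molecules at ωB97M-V/def2-TZVP//B3LYP-D3(BJ)/def2-SVP in the gas phase that comes to 12.4 kcal/mol.

Now the kinds of energy, one at a time. With zero-point energy, the saddle point stands at a barrier in electronic energy with zero-point energy above the separated molecules at ωB97M-V/def2-TZVP//B3LYP-D3(BJ)/def2-SVP in the gas phase that comes to 12.8 kcal/mol. For enthalpy, the computed value is a barrier in enthalpy above the separated molecules at ωB97M-V/def2-TZVP//B3LYP-D3(BJ)/def2-SVP in the gas phase that comes to 12.5 kcal/mol. Free energy brings a barrier in free energy (harmonic, 1 atm) above the separated molecules at ωB97M-V/def2-TZVP//B3LYP-D3(BJ)/def2-SVP in the gas phase that comes to 25.8 kcal/mol. The low-mode treatment yields a barrier in free energy (low modes after Grimme, 1 atm) above the separated molecules at ωB97M-V/def2-TZVP//B3LYP-D3(BJ)/def2-SVP in the gas phase that comes to 26.5 kcal/mol. The standard state of a free energy for dissolved species is the reference concentration at which each of them is counted. On the molar footing, the harmonic treatment gives a barrier in free energy (harmonic, 1 M) above the separated molecules at ωB97M-V/def2-TZVP//B3LYP-D3(BJ)/def2-SVP in the gas phase that comes to 24.0 kcal/mol. The low-mode treatment on that footing gives a barrier in free energy (low modes after Grimme, 1 M) above the separated molecules at ωB97M-V/def2-TZVP//B3LYP-D3(BJ)/def2-SVP in the gas phase that comes to 24.6 kcal/mol.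

What do other levels give on unchanged geometries? Here, on the geometries optimised at B3LYP-D3(BJ)/def2-SVP, the saddle point's and those of the minima on both sides, the barrier in electronic energy above the separated molecules in the gas phase comes to 8.6 kcal/mol at B3LYP-D3(BJ)/def2-SVP, 11.2 kcal/mol at B3LYP-D3(BJ)/def2-TZVP, 8.9 kcal/mol at PBE0-D3(BJ)/def2-SVP, 10.8 kcal/mol at PBE0-D3(BJ)/def2-TZVP and 12.4 kcal/mol at ωB97M-V/def2-TZVP. Each can also be read against the level of the geometries themselves. Set against B3LYP-D3(BJ)/def2-SVP, B3LYP-D3(BJ)/def2-TZVP//B3LYP-D3(BJ)/def2-SVP raises the barrier, counted from the separated molecules, by 2.6 kcal/mol, both in electronic energy in the gas phase. Next, set against B3LYP-D3(BJ)/def2-SVP, PBE0-D3(BJ)/def2-SVP//B3LYP-D3(BJ)/def2-SVP moves the barrier, counted from the separated molecules, by 0.3 kcal/mol, which counts as about the same, both in electronic energy in the gas phase. Likewise, set against B3LYP-D3(BJ)/def2-SVP, PBE0-D3(BJ)/def2-TZVP//B3LYP-D3(BJ)/def2-SVP raises the barrier, counted from the separated molecules, by 2.2 kcal/mol, both in electronic energy in the gas phase.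

Two solvents remain, each in two continuum models. For the first, going from the gas phase to a conductor-like polarizable continuum model of acetonitrile at B3LYP-D3(BJ)/def2-SVP, in electronic energy, raises the barrier, counted from the separated molecules, by 2.9 kcal/mol. In its second model, going from the gas phase to the SMD (solvation model based on density) continuum model of acetonitrile at B3LYP-D3(BJ)/def2-SVP, in electronic energy, raises the barrier, counted from the separated molecules, by 2.2 kcal/mol. For the other solvent, going from the gas phase to a conductor-like polarizable continuum model of toluene at B3LYP-D3(BJ)/def2-SVP, in electronic energy, raises the barrier, counted from the separated molecules, by 1.6 kcal/mol. Its second model completes the set: going from the gas phase to the SMD (solvation model based on density) continuum model of toluene at B3LYP-D3(BJ)/def2-SVP, in electronic energy, raises the barrier, counted from the separated molecules, by 1.2 kcal/mol.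

Where does the step lead? It ends with a -55.8 kcal/mol reaction energy in electronic energy between the minima at the two ends of the path at ωB97M-V/def2-TZVP//B3LYP-D3(BJ)/def2-SVP in the gas phase. The geometry's own level shows a -48.3 kcal/mol reaction energy in electronic energy between the minima at the two ends of the path at B3LYP-D3(BJ)/def2-SVP in the gas phase.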